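The drawing `C/[N:5]=[CH:7]/[O:2][c:6]1ccc(-c2ccccc2)cn1>>C[N:5]([CH:7]=[O:2])[c:6]1ccc(-c2ccccc2)cn1` puts a methyl group on N5, a hydrogen on C7 and a ring nitrogen directly beside C6. The step drawn here, read from left to right, is a Chapman rearrangement. On the left stands an imidate. Its C7 is double-bonded to N5 and single-bonded to O2, and O2 links C7 to C6. N5 has two partners there, the methyl carbon and C7. C6 belongs to a pyridine ring. The pyridine ring has six atoms, five carbons and one nitrogen. The ring carbon opposite C6 carries a phenyl group. The reacting atoms of this molecule form an open chain that runs C6, O2, C7, N5, with C6 and N5 as its two ends. On the right stands a formamide, an isomer of the imidate with the same atoms. N5 is now the branching point: it has three partners, the methyl carbon, C7 and the ring carbon C6. O2 has C7 as its one partner and is a carbonyl oxygen. The two ends of the chain are joined in the product: C6-N5 forms. C6-O2 breaks, and C6 passes from O2 to N5. With that change of partner, O2-C7 rises to a double bond and C7-N5 drops to a single bond. Reaction energies are differences between the reactant and the product, each at its lowest located minimum; the comparison is of electronic energies in the gas phase; the geometries come from B3LYP-D3(BJ)/def2-SVP and stay the same at both levels. From B3LYP-D3(BJ)/def2-SVP to ωB97M-V/def2-TZVP this step's reaction energy goes from -24.1 kcal/mol to -22.1 kcal/mol, a shift of +2.0 kcal/mol. Among the 151 steps counted for this class, the same change of level shifts the reaction energy by +1.2 kcal/mol in the median, by 0.0 kcal/mol to +2.1 kcal/mol in eight of ten; this step, one of those counted, lies inside that span. For a further step of this class, the estimate of the reaction energy at ωB97M-V/def2-TZVP is the value at B3LYP-D3(BJ)/def2-SVP plus 1.2 kcal/mol, give or take 1.2 kcal/mol, that span's farthest reach from its median; it is the shift's spread that the margin measures: how near either level comes to the true value is another matter. This step by the rule: -24.1 kcal/mol plus 1.2 kcal/mol comes to -22.9 kcal/mol; the calculation at ωB97M-V/def2-TZVP has -22.1 kcal/mol; 0.8 kcal/mol apart, inside the margin.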